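`[H]/N=[CH:2]/[N:7](C)O.C[O:5][CH2:9]C`

Four atoms make up the ring in which everything changes: C2, N7, C9 and O5. In the first reactant, `[H]/N=[CH:2]/[N:7](C)O`, C2 is the carbon that carries the imine nitrogen, and it is bonded to N7, which also holds a methyl group and a hydroxyl group. In the second reactant, `C[O:5][CH2:9]C`, O5 is the ether oxygen, with a methyl group on one side and the methylene carbon C9 of an ethyl group on the other. The products are `C[N:7](O)[CH2:9]C` and `[H]/N=[CH:2]\[O:5]C`. Set side by side, the drawings show a swap of partners. C9-N7 forms and O5-C2 forms, while C9-O5 breaks and N7-C2 breaks. Two single bonds are traded for two single bonds, and the imine double bond at C2 is drawn on both sides.

What do the four distances look like at the saddle point? How far has each bond changed there? And what does such a four-atom exchange cost?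

The RGD1 data set gives the saddle point and the energies: electronic energies at B3LYP-D3/TZVP in the gas phase, each side as the set optimised it, each molecule on its own. Ours, on the set's geometries, are the bond orders (Wiberg, IAO basis) and the IAO charges, at B3LYP-D3(BJ)/def2-SVP. The set assigned the saddle point to this reaction with a trained classifier, and it reports no path followed from it at a DFT level.

The optimised saddle point has 2.10 Å for C9-N7 and 2.29 Å for O5-C2 and 2.20 Å for C9-O5 and 1.45 Å for N7-C2 at the transition state. The bond orders put shares on these distances. At the ethyl carbon, C9-O5 has made 60% of its change in bond order, and C9-N7 has made 39% of its change in bond order. At the imine carbon, N7-C2 has made 18% of its change in bond order, and O5-C2 has made 12% of its change in bond order. For the two bonds that break, at the transition state, C9-O5 is further along than N7-C2. For the two bonds that form, C9-N7 is further along than O5-C2 at the transition state. Over the whole ring, the four forming and breaking bonds have made 32% of their change in bond order on average at the transition state, and this is an early transition state.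

How high is the climb? The calculation gives a barrier of 76.1 kcal/mol above the separate reactants. Comparing the two sides yields a reaction energy that comes to -3.3 kcal/mol. For the way back the set has a 79.5 kcal/mol reverse barrier above the separate products.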